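Look at what sits on the reacting atoms in this step: `CC(C)(C)/[CH:1]=[CH:3]/[C:9](C)(C)[O:2][C:6]#[N:7]>>CC(C)(C)[C@H:1]([CH:3]=[C:9](C)C)[N:7]=[C:6]=[O:2]`. C9 carries two methyl groups and O2, and O2 is joined to C6, the carbon of the cyano group that ends in N7. C1 carries a tert-butyl group and one hydrogen, and C3 lies between C1 and C9. As drawn, N7-C1 forms, O2-C9 breaks, C3-C1 drops to a single bond, C6-N7 drops to a double bond, C9-C3 rises to a double bond and C6-O2 rises to a double bond. The reacting atoms form a ring of six atoms at the transition state. The step drawn here, read from left to right, is a [3,3]-sigmatropic rearrangement of an allylic cyanate or thiocyanate to an isocyanate or isothiocyanate.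

The forecaster reasoned that O2-C9 should already be weak at a carbon with two methyl groups. Those methyls were expected to stabilise the positive charge developing at C9. The forecaster thought that the electrophilic C6 and the nucleophilic N7 should favour the bond-forming end. The forecaster judged the tert-butyl group on C1 to be a mild cost. The barrier was expected to lie under that of an unsubstituted allylic shift of this type.

The forecaster expected the step to run downhill. The forecaster reasoned that the isocyanate linkage should be much more stable than the cyanate linkage. The new trisubstituted alkene should add to this. A weak tertiary carbon-oxygen bond would also be traded for a secondary carbon-nitrogen bond. Nitrogen next to the carbon bearing the tert-butyl group was thought to offset some of this.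

Now for the energies: the level is ωB97M-V/def2-TZVP//B3LYP-D3(BJ)/def2-SVP in the gas phase, the energies are given in electronic energy and a barrier is counted from the reactant at its lowest located minimum, unless something else is named. For this shift the calculation gives a 14.5 kcal/mol barrier in electronic energy above the reactant at its lowest located minimum at ωB97M-V/def2-TZVP//B3LYP-D3(BJ)/def2-SVP in the gas phase. The blind forecast of 19.0 kcal/mol for the barrier in electronic energy above the reactant at its lowest located minimum at ωB97M-V/def2-TZVP//B3LYP-D3(BJ)/def2-SVP in the gas phase lies 4.5 kcal/mol over the calculated value.

The same saddle point can be quoted in other kinds of energy. The next correction brings a 13.5 kcal/mol barrier in electronic energy with zero-point energy above the reactant at its lowest located minimum at ωB97M-V/def2-TZVP//B3LYP-D3(BJ)/def2-SVP in the gas phase. Then comes a 13.3 kcal/mol barrier in enthalpy above the reactant at its lowest located minimum at ωB97M-V/def2-TZVP//B3LYP-D3(BJ)/def2-SVP in the gas phase. The next figure is the one that enters a rate constant, the height of the saddle point once heat and molecular motion are counted in. For this rearrangement the calculation finds a 14.5 kcal/mol barrier in free energy (harmonic, 1 atm) above the reactant at its lowest located minimum at ωB97M-V/def2-TZVP//B3LYP-D3(BJ)/def2-SVP in the gas phase. Handling the low modes another way brings a 13.8 kcal/mol barrier in free energy (low modes after Grimme, 1 atm) above the reactant at its lowest located minimum at ωB97M-V/def2-TZVP//B3LYP-D3(BJ)/def2-SVP in the gas phase. A change of standard state leaves us with a 14.5 kcal/mol barrier in free energy (harmonic, 1 M) above the reactant at its lowest located minimum at ωB97M-V/def2-TZVP//B3LYP-D3(BJ)/def2-SVP in the gas phase and a 13.8 kcal/mol barrier in free energy (low modes after Grimme, 1 M) above the reactant at its lowest located minimum at ωB97M-V/def2-TZVP//B3LYP-D3(BJ)/def2-SVP in the gas phase.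

Now the choice of method. On the geometries optimised at B3LYP-D3(BJ)/def2-SVP, the saddle point's and those of the minima on both sides, the barrier in electronic energy above the reactant at its lowest located minimum in the gas phase comes to 8.6 kcal/mol at B3LYP-D3(BJ)/def2-SVP, 10.6 kcal/mol at B3LYP/6-31G(d), 16.4 kcal/mol at M06-2X/6-311+G(d,p), 18.1 kcal/mol at M06-2X/6-31G(d) and 14.5 kcal/mol at ωB97M-V/def2-TZVP. Set against the method of the geometries, going from B3LYP-D3(BJ)/def2-SVP to B3LYP/6-31G(d)//B3LYP-D3(BJ)/def2-SVP, in electronic energy in the gas phase, raises the barrier, counted from the reactant at its lowest located minimum, by 2.0 kcal/mol. Likewise, going from B3LYP-D3(BJ)/def2-SVP to M06-2X/6-311+G(d,p)//B3LYP-D3(BJ)/def2-SVP, in electronic energy in the gas phase, raises the barrier, counted from the reactant at its lowest located minimum, by 7.8 kcal/mol, and going from B3LYP-D3(BJ)/def2-SVP to M06-2X/6-31G(d)//B3LYP-D3(BJ)/def2-SVP, in electronic energy in the gas phase, raises the barrier, counted from the reactant at its lowest located minimum, by 9.5 kcal/mol.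

That leaves the far side of the barrier, the isocyanate. The path has a reaction energy that comes to -23.1 kcal/mol in electronic energy between the minima at the two ends of the path at ωB97M-V/def2-TZVP//B3LYP-D3(BJ)/def2-SVP in the gas phase. The two species have a reaction energy that comes to -23.1 kcal/mol in electronic energy between the reactant and the product, each at its lowest located minimum at ωB97M-V/def2-TZVP//B3LYP-D3(BJ)/def2-SVP in the gas phase. The geometry method has a reaction energy that comes to -28.2 kcal/mol in electronic energy between the minima at the two ends of the path at B3LYP-D3(BJ)/def2-SVP in the gas phase. The blind forecast of -27.0 kcal/mol for the reaction energy in electronic energy between the reactant and the product, each at its lowest located minimum at ωB97M-V/def2-TZVP//B3LYP-D3(BJ)/def2-SVP in the gas phase lies 3.9 kcal/mol under the calculated value.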